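Question: how high is the barrier, and what does the transition state look like, for the step `C[C:2]1(C)[N:4]=[N:1][C:6](CC(F)F)(CC(F)F)[S:9]1>>C[C:2](C)=[S+:9][C-:6](CC(F)F)CC(F)F.[N:4]#[N:1]`?

The forecaster thought of a ring that would give up dinitrogen by breaking both carbon-nitrogen bonds at once. The step drawn here, read from left to right, is a loss of dinitrogen from a 2,5-dihydro-1,3,4-thiadiazole to a reactive thiocarbonyl ylide, which goes on to a thiirane in the Barton-Kellogg olefination.

The structures can be read as follows. The reactant `C[C:2]1(C)[N:4]=[N:1][C:6](CC(F)F)(CC(F)F)[S:9]1` is a five-membered ring of C2, N4, N1, C6 and S9, with a double bond between the two nitrogen atoms. C2 carries two methyl groups, and C6 carries two difluoroethyl groups. C2-N4 and N1-C6 break, and the two nitrogen atoms leave as `N#N`. S9 stays bonded to both carbon atoms in `C[C:2](C)=[S+:9][C-:6](CC(F)F)CC(F)F`. In that drawing C2 is doubly bonded to S9, S9 bears the formal positive charge and C6 bears the formal negative charge.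

The forecaster reasoned that the tightening of the nitrogen-nitrogen bond to a triple bond would be the main driving force, and that the ylide would be a high-energy species. It reasoned that the step should then run only mildly downhill. The barrier should reflect a good deal of bond breaking before the new nitrogen triple bond and the new sulfur-carbon double bond were developed. The two methyl groups were expected to favour positive character at C2, so stretching C2-N4 should be comparatively cheap. The forecaster reasoned that the difluoroethyl groups would favour the negative charge on C6, but that a carbanion-like carbon would be reluctant to let go of nitrogen. N1-C6 should therefore stay the shorter of the two at the saddle point, with C2-N4 the more stretched. The forecaster judged that a doubly stabilised ylide should keep the barrier within reach of heating. The forecaster concluded that the transition state would be central, with both bonds substantially broken and the product side only slightly downhill.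

Now the calculation, beginning with the two bonds that break. The optimised ring has C2-N4 measuring 1.48 Å at the reactant end of the path and N1-C6 measuring 1.49 Å. On the dimethyl side the saddle region brings C2-N4 measuring 2.01 Å at the transition state. The forecast of 2.20 Å for C2-N4 was 0.19 Å too long. On the side of the difluoroethyl groups the optimised structure has N1-C6 measuring 2.09 Å. The forecast of 1.95 Å for N1-C6 was 0.14 Å too short, which counts as a hit. N1-C6 at the transition state, 2.09 Å, is longer than C2-N4, 2.01 Å. The forecast that N1-C6 would stay the shorter of the two does not hold.

Lengths alone leave open how much of each bond survives at the saddle point, and electron counts can settle that. For these quantities, the charges are IAO charges and the bond orders are of Wiberg's kind, in the IAO basis, at B3LYP-D3(BJ)/def2-SVP. Looking at the breaking bonds, the bond order of C2-N4 at the transition state, 0.44, and that of N1-C6, 0.42, are about the same. The bonds of the ring that stay in place read as an N4-N1 bond order of 2.48 at the transition state, with a C2-S9 bond order of 1.14 and a C6-S9 bond order of 1.15. The two ring carbons begin as C2 with a charge of 0.05 e at the reactant end of the path and C6 with a charge of 0.03 e. Further on they stand as C2 with a charge of -0.07 e at the transition state and C6 with a charge of -0.12 e.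

How far has each breaking bond come? C2-N4 has made 56% of its change in bond order, and N1-C6 has made 58% of its change in bond order. The two breaking bonds have made 57% of their change in bond order on average. At the transition state, N1-C6 and C2-N4 are about equally far along. The blind forecast that the transition state would be central holds: this is a central transition state.

The height of the path is the remaining part of the question. For this part, energies are given in electronic energy at ωB97M-V/def2-TZVP//B3LYP-D3(BJ)/def2-SVP in the gas phase, unless something else is named, and a barrier is counted from the minimum at the reactant end of the path. The path runs in one stage. Continuum solvent is a side question worth settling before the main figure. Going from the gas phase to the SMD (solvation model based on density) continuum model of acetonitrile at B3LYP-D3(BJ)/def2-SVP, in electronic energy, raises the barrier, counted from the reactant at its lowest located minimum, by 1.4 kcal/mol. Beside that, going from the gas phase to the SMD (solvation model based on density) continuum model of toluene at B3LYP-D3(BJ)/def2-SVP, in electronic energy, moves the barrier, counted from the reactant at its lowest located minimum, by 0.9 kcal/mol, which counts as about the same.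

Now the main figure. With the saddle point and the minima on both sides kept as optimised at B3LYP-D3(BJ)/def2-SVP, the barrier in electronic energy above the minimum at the reactant end of the path in the gas phase comes to 29.1 kcal/mol at B3LYP-D3(BJ)/def2-SVP, 33.6 kcal/mol at M06-2X/6-311+G(d,p), 34.9 kcal/mol at PBE0-D3(BJ)/def2-SVP, 38.1 kcal/mol at ωB97X-D/def2-SVP and 33.7 kcal/mol at ωB97M-V/def2-TZVP. The blind forecast of 28.0 kcal/mol for the barrier in electronic energy above the minimum at the reactant end of the path at ωB97M-V/def2-TZVP//B3LYP-D3(BJ)/def2-SVP in the gas phase was 5.7 kcal/mol too low.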